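Which bonds have to be made and broken in `CC(C)[N:1]=[N+:6]=[N-:9].CCS(=O)(=O)[C:4]#[N:2]>>CCS(=O)(=O)[c:4]1[n:1](C(C)C)[n:6][n:9][n:2]1`, and what barrier does this step carry? As drawn, from left to right, this step is a 1,3-dipolar cycloaddition of an organic azide to a cyano group. N1-C4 and N9-N2 have to be made: the substituted end of the azide joins the cyano carbon, and its open end joins the cyano nitrogen. As for breaking, the C4-N2 triple bond drops to a double bond, and the drawing shows two atoms parted nowhere. The azide `CC(C)[N:1]=[N+:6]=[N-:9]` is a chain of three nitrogen atoms: N1 carries the isopropyl group, the central N6 has a formal positive charge, and the open end N9 has a formal negative charge. In the cyanide `CCS(=O)(=O)[C:4]#[N:2]`, C4 is bonded to the sulfur atom of a sulfonyl group, which also bears an ethyl group and two oxygen atoms, and N2 is the terminal cyano nitrogen. The product `CCS(=O)(=O)[c:4]1[n:2][n:9][n:6][n:1]1C(C)C` holds a new five-membered ring of C4 and four nitrogen atoms, with the sulfonyl group on C4, the isopropyl group on N1, and no formal charges. The geometries come from B3LYP-D3(BJ)/def2-SVP; the barriers, electronic energies in the gas phase, count from the separated molecules. This step's barrier reads 4.1 kcal/mol at B3LYP-D3(BJ)/def2-SVP and 11.9 kcal/mol at B3LYP-D3(BJ)/def2-TZVP, a move by +7.8 kcal/mol. In its class, 31 steps computed alike, the same change comes to +5.4 kcal/mol in the median and to between +4.5 kcal/mol and +7.5 kcal/mol in eight of ten: this step lies over the upper end of that span. For a next step of this class computed alike, add the class's median to its barrier at B3LYP-D3(BJ)/def2-SVP and allow 2.1 kcal/mol either way for the barrier at B3LYP-D3(BJ)/def2-TZVP: no fewer than eight of ten counted steps lay within the allowance. If nothing is added, this step's barrier at B3LYP-D3(BJ)/def2-SVP is 7.8 kcal/mol off the one at B3LYP-D3(BJ)/def2-TZVP; the class's median added gives a sum of 9.5 kcal/mol, 2.4 kcal/mol away: outside the allowance. This step belongs to the 31 steps counted.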